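Look at which groups sit on the reacting atoms in this drawing: `C[C@:4]1(c2ccc([N+](=O)[O-])cc2)[CH2:3][C:2](=O)[O:8]1>>C[C:4](c1ccc([N+](=O)[O-])cc1)=[CH2:3].O=[C:2]=[O:8]`. As drawn, from left to right, this step is a loss of carbon dioxide from a beta-lactone ([2+2] cycloreversion to an alkene).

What is the molecule on the left? It is `C[C@:4]1(c2ccc([N+](=O)[O-])cc2)[CH2:3][C:2](=O)[O:8]1`, a lactone whose four-membered ring holds three carbons and one oxygen. Start at C4, which has ring bonds to C3 and O8. It also bears a methyl group and a phenyl ring, and that phenyl ring carries a nitro group para to the point of attachment. The nitro group is drawn with a plus charge on nitrogen and a minus charge on one oxygen. With four different partners, C4 is a stereocentre, and the drawing fixes its configuration. Next to it, C3 is a methylene carbon with two hydrogens, joined to C2. What is C2? It is the carbonyl carbon, with a double bond to an oxygen outside the ring and a single bond to O8.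

And on the right? There are two molecules. One is the alkene `[CH2:3]=[C:4](C)c1ccc([N+](=O)[O-])cc1`, in which C3 is a methylene end and C4 has three partners and no drawn configuration. The other is carbon dioxide, `O=[C:2]=[O:8]`, made up of C2, O8 and the former carbonyl oxygen.

Which bonds are gone? C3-C2 breaks, and C4-O8 breaks; these two stand opposite each other in the ring. What is new? C3-C4 rises to a double bond. O8-C2 also rises to a double bond.

By reaction energy is meant the difference between the separate, relaxed molecules of the two sides; one set of geometries, optimised at B3LYP-D3(BJ)/def2-SVP, serves both levels; the energies are electronic, in the gas phase. This step's reaction energy is -13.4 kcal/mol at B3LYP/def2-SVP and -9.4 kcal/mol at B3LYP-D3(BJ)/def2-SVP, a shift of +4.0 kcal/mol. Over 172 counted steps of this class, shifts run from +3.4 kcal/mol to +4.8 kcal/mol in eight cases of ten, with a median of +4.2 kcal/mol; among those counted, this step lies inside that span. Given a further step of the class, the estimate of the reaction energy at B3LYP-D3(BJ)/def2-SVP is the value at B3LYP/def2-SVP plus 4.2 kcal/mol, give or take 0.8 kcal/mol, that span's farthest reach from its median; the margin is on the shift between the two levels alone, not on how accurate either level is. For this step the rule yields -13.4 kcal/mol plus 4.2 kcal/mol, that is -9.2 kcal/mol; the value computed at B3LYP-D3(BJ)/def2-SVP is -9.4 kcal/mol, 0.2 kcal/mol away, inside the margin.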